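Which bonds change in the step `N#[C:7]/[C:9](O)=[C:2](/N)[CH:8]=O>>N[C:2]#[C:9]O.N#[C:7][CH:8]=O`, and what does its barrier come to? At the saddle point the reacting atoms C2, C9, C7 and C8 form a ring of four atoms. A carbon-carbon bond forms, two carbon-carbon bonds break and a carbon-carbon double bond becomes a triple bond: this step and the other members of its class, steps that start from one molecule, taken from a public data set and computed anew, share this pattern of bonds. Membership goes by the changing bonds and by which of them share an atom, not by what else the molecule bears; the largest member has 10 non-hydrogen atoms. The reactant `N#[C:7]/[C:9](O)=[C:2](/N)[CH:8]=O` is a single open-chain molecule built on the double bond C9-C2. C9 carries a hydroxyl group and the cyano group whose carbon is C7; C2 carries an amino group and the formyl group whose carbon is C8. As drawn, C7 and C8 stand on the same side of that double bond, and the amino group stands across it from C7. Both carbon substituents leave the double bond: C9-C7 breaks and C2-C8 breaks. C8-C7 forms between the formyl carbon and the cyano carbon, and C9-C2 rises to a triple bond. One molecule gives two. In `N[C:2]#[C:9]O` the new triple bond links C2, bearing the amino group, to C9, bearing the hydroxyl group. In `N#[C:7][CH:8]=O`, formyl cyanide, the new bond links C8 to C7. B3LYP-D3(BJ)/def2-SVP, gas phase, for energies, geometries and harmonic frequencies alike; in this class one molecule passes through the saddle point, and both barriers count from the minimum at the reactant end of the path. The energy that vibrations keep at absolute zero, the zero-point energy, differs between starting point and saddle point: that difference is added to the electronic barrier. With zero-point energy the barrier of this step reads 97.3 kcal/mol, in electronic energy 99.4 kcal/mol: they differ by the correction, -2.1 kcal/mol. 52 steps of the class are counted: their median correction is -3.4 kcal/mol, and four of five run from -3.9 kcal/mol to -2.8 kcal/mol; this step's correction lies over that range. On a further step of the class take 3.4 kcal/mol off the electronic barrier and keep a margin of 0.6 kcal/mol: that held in at least four of five counted steps. Tried on this step: 99.4 kcal/mol with 3.4 kcal/mol taken off comes to 96.0 kcal/mol; the calculation gives 97.3 kcal/mol: 1.3 kcal/mol off, outside the margin.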